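`COC(=O)[C:5]1=[C:7](c2cccc(F)c2)[N:10](C)[C:1](=[O:9])[C:4]1=[O:8]`

Two bonds have to be broken, N10-C1 and C1-C4, and no link between two separate atoms has to be made, in `COC(=O)[C:5]1=[C:7](c2cccc(F)c2)[N:10](C)[C:1](=[O:9])[C:4]1=[O:8]>>COC(=O)[C:5](/[C:7](c1cccc(F)c1)=[N:10]/C)=[C:4]=[O:8].[C-:1]#[O+:9]`. As drawn, from left to right, this step is a loss of carbon monoxide from a pyrrole-2,3-dione to an imidoylketene.

On the left stands one molecule, a five-membered ring with one nitrogen and four carbons. Its atoms run N10, C1, C4, C5, C7, and C7 is bonded back to N10. C1 and C4 are neighbouring carbonyl carbons: C1 carries O9 and C4 carries O8. C5 and C7 share the one carbon-carbon double bond of the ring. N10 bears a methyl group, C5 bears a methyl ester, and C7 bears a phenyl ring with a fluorine meta to the point of attachment.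

On the right stand two molecules. One is carbon monoxide, made of C1 and O9, with a formal negative charge on C1 and a formal positive charge on O9. Both ring bonds of C1 are gone, O9 is its one partner, and C1-O9 rises to a triple bond. The other molecule is an open chain that holds all the remaining atoms. In that chain, N10-C7 rises to a double bond and C5-C7 drops to a single bond. C4-C5 rises to a double bond. C4 stands between two double bonds, one to C5 and one to O8, and this is the ketene end of the chain.

Each reaction energy is taken between the separate, relaxed molecules of the two sides; the energies are electronic, in the gas phase; the two levels differ in how the energy is computed, not in the structures: the geometries are those of B3LYP-D3(BJ)/def2-SVP. This step's reaction energy reads 39.6 kcal/mol at B3LYP-D3(BJ)/def2-SVP and 28.6 kcal/mol at ωB97M-V/def2-TZVP; that is a shift of -11.0 kcal/mol. In this class, with 226 steps counted, the shift has a median of -10.5 kcal/mol, eight of ten from -11.2 kcal/mol to -9.6 kcal/mol; this step is among those counted and lies inside that span. For a further step of this class, the estimate of the reaction energy at ωB97M-V/def2-TZVP is the value at B3LYP-D3(BJ)/def2-SVP less 10.5 kcal/mol, give or take 0.9 kcal/mol, as far as that span reaches from the median; such a margin covers the move from one level to the other and says nothing of the error left at the second. On this step: 39.6 kcal/mol less 10.5 kcal/mol gives 29.1 kcal/mol; the value computed at ωB97M-V/def2-TZVP is 28.6 kcal/mol; the difference, 0.5 kcal/mol, is inside the margin.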